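`Brc1ccc([C@@H:3]2[CH2:8][C@H:1]3[CH:7]=[CH:11][C@@H:9]2[CH:5]=[CH:2]3)cc1`

Look at the bicyclic reactant and start with what stands on its atoms. C3 carries one hydrogen and a bromophenyl group with the bromine para to C3, and C8 next to it is a methylene. Those two carbons make up the one saturated bridge. Each has a bridgehead neighbour: C3 is bonded to C9, and C8 is bonded to C1. The other two bridges between C1 and C9 are the double bonds C7-C11 and C5-C2, with C7 and C2 bonded to C1, and C11 and C5 bonded to C9.

Here is the reaction as drawn: `Brc1ccc([C@@H:3]2[CH2:8][C@H:1]3[CH:7]=[CH:11][C@@H:9]2[CH:5]=[CH:2]3)cc1>>Brc1ccc([CH:3]=[CH2:8])cc1.[cH:1]1[cH:7][cH:11][cH:9][cH:5][cH:2]1`. What stands on the right? Two molecules: a bromostyrene and an unsubstituted six-membered carbon ring. Which bonds have to go? C3 and C8 end up in the vinyl group of the styrene, so their ties to the bridgeheads must be cut: C1-C8 breaks and C9-C3 breaks. Does a new bond form between atoms that were apart? None does. Where does the six-membered ring come from, then? It lies in the skeleton of the reactant: walk from C1 through C7, C11, C9, C5 and C2 and you arrive at C1 again.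

What about the remaining bonds? C3-C8, single in the reactant, rises to a double bond. C1-C7, C1-C2, C11-C9 and C9-C5 are single as drawn and gain double-bond character. C7-C11 and C5-C2, double as drawn, become ring bonds of that six-membered ring. No hydrogen changes its carbon, and the bromophenyl group stays as it is, with its bromine in place. So everything in this step happens among eight carbons of the skeleton. How much energy does that reorganisation cost?

Each number in a solvent rests on single points at the gas-phase geometries, in electronic energy at B3LYP-D3(BJ)/def2-SVP, and is set against the gas phase; the barrier is counted from the minimum at the reactant end of the path; up to 0.5 kcal/mol counts as about the same. The calculation gives this step a barrier of 23.3 kcal/mol in the gas phase. Acetonitrile lowers the barrier by 0.7 kcal/mol in the conductor-like model and lowers it by 0.6 kcal/mol in SMD. Toluene lowers the barrier by 0.4 kcal/mol in the conductor-like model and lowers it by 0.1 kcal/mol in SMD: both count as about the same as in the gas phase. In the conductor-like model the barrier comes out about the same in acetonitrile and in toluene: 0.3 kcal/mol apart. Charges are IAO charges. The labelled atoms are the bridgehead carbons C1 and C9, the alkene carbons C7, C11, C5 and C2, and the saturated bridge carbons C3 and C8, and at them C1-C8 and C9-C3 break, C3-C8 rises to a double bond, C1-C7, C1-C2, C11-C9 and C9-C5 gain double-bond character, and C7-C11 and C5-C2 end up as ring bonds of the second product. Signs aside, the labelled atoms bear about as much charge at the transition state as at the reactant end of the path. In every 100 steps computed alike whose labelled atoms bear about as much charge, signs aside, at the transition state, acetonitrile in the conductor-like model lowers the barrier in 51, raises it in 16 and leaves it about the same in 33: this step belongs to the 51 with the lower barrier; in SMD acetonitrile lowers this step's barrier. B3LYP-D3(BJ)/def2-SVP puts this step's gas-phase barrier too low: on the same geometries ωB97M-V/def2-TZVP gives 31.7 kcal/mol.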